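`COC(=O)[C:7]1=[C:6]([N+](=O)[O-])[CH2:2][N:5]=[N:4][CH2:9]1`

Note to self, groups on the reacting atoms first: a methyl ester on C7, a nitro group on C6, nothing but hydrogens on C2 and C9, in `COC(=O)[C:7]1=[C:6]([N+](=O)[O-])[CH2:2][N:5]=[N:4][CH2:9]1>>COC(=O)[C:7]([C:6]([N+](=O)[O-])=[CH2:2])=[CH2:9].[N:5]#[N:4]`. The reactant `COC(=O)C1=C([N+](=O)[O-])CN=NC1` is a six-membered ring of four carbons and two nitrogens. The products are the open-chain diene `C=C(C(=C)[N+](=O)[O-])C(=O)OC` and dinitrogen `N#N`.

The step drawn here, read from left to right, is a retro-Diels-Alder loss of dinitrogen from a 3,6-dihydropyridazine to a diene.

Walk round the ring by labels. C7 and C6 carry the ring's carbon-carbon double bond, and each of them holds a substituent. C2 is a methylene carbon, bonded to C6 on one side and to N5 on the other. C9 is the second methylene carbon, bonded to C7 and to N4. N5 and N4 are joined by the ring's nitrogen-nitrogen double bond and carry no substituent. The two methylene carbons differ in their neighbours: C2 stands next to the nitro-bearing carbon, C9 next to the ester-bearing carbon. The nitrogen of the nitro group is bonded straight to C6 and holds a formal positive charge, with a formal negative charge on one of its oxygens. The ester is bonded to C7 through its carbonyl carbon, and its methoxy oxygen hangs on that carbonyl carbon.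

Now the bonds. Two bonds break: C2-N5 and C9-N4. Both are carbon-nitrogen single bonds of the ring, and with both gone the ring is open and the two nitrogens leave as one molecule. No pair of atoms that stands apart in the ring ends up bonded. The rest is a reshuffling of bond order among atoms already bonded. C2-C6 rises to a double bond. C7-C9 rises to a double bond. C6-C7 drops to a single bond. N4-N5 rises to a triple bond. Every one of the six ring bonds changes in this step, and no bond outside the ring does. The ester and nitro groups come through unchanged, on the same carbons. In the diene the two substituents stand on the inner carbons, C6 and C7, and the two outer carbons, C2 and C9, are bare methylene ends.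

At B3LYP-D3(BJ)/def2-SVP in the gas phase: electronic energies, counted from the minimum at the reactant end of the path; a bond's progress is the share made of its change in Wiberg bond order between the path's two ends. 9.2 kcal/mol is the barrier, -35.4 kcal/mol the reaction energy. At the saddle point C2-N5 measures 1.87 Å (bond order 0.55) and C9-N4 measures 1.79 Å (bond order 0.60). 40%: so far, on the mean, the two breaking bonds have come at the saddle point; over 274 steps of the class, computed alike, the median is 38%, and the middle eight tenths run from 35% to 41%: this step lies at the upper edge of that span. Of these steps the half with a reaction energy of -31.5 kcal/mol or under has its saddle points at a median of 38%, the other half at 39%: in this class the two halves do not part clearly; this step is of the more downhill half. Its class beside two others computed alike, in the order of their median reaction energies; each gives that median and the median of how far the bonds have come at the saddle points: this step's own class, 274 steps: -31.5 kcal/mol, 38%; 415 steps of the kind a 1,3-dipolar cycloaddition of a nitrone to an alkene: -20.9 kcal/mol, 39%; 382 steps of the kind an azide-tetrazole ring closure: +0.9 kcal/mol, 36%. With the geometries unchanged, a better level, ωB97M-V/def2-TZVP, gives this step a reaction energy of -41.2 kcal/mol. At ωB97M-V/def2-TZVP the median reaction energy for this step's class would be about -36 kcal/mol in place of -31.5 kcal/mol. At ωB97M-V/def2-TZVP the median reaction energy for the azide-tetrazole ring closure would be about -5 kcal/mol in place of +0.9 kcal/mol, so over half of the steps counted for it are downhill, not uphill.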